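I begin with what the forecaster could see. It had the structures, the bonds that change, the level and the medium. It had no number of the calculation: no length, no energy, no charge. I stand where it stood and read the drawing. The step is `Cc1ccc[n:3]c1.C/C=C/[CH2:6][Cl:9]>>C/C=C/[CH2:6][n+:3]1cccc(C)c1.[Cl-:9]`. As drawn, from left to right, this step is a Menshutkin-type alkylation of an azine at nitrogen by an alkyl halide. Partner A is `Cc1ccc[n:3]c1`, which bears N3, and partner B is `C/C=C/[CH2:6][Cl:9]`, which bears C6 and Cl9.

What is on the page? The ring of partner A has six atoms. N3 is the ring nitrogen. A methyl group sits on a ring carbon. Partner B is an open chain of four carbons. C6 is its methylene end, and Cl9 hangs on it. The double bond stands beside C6. Two bonds change. N3-C6 forms. C6-Cl9 breaks. The product ring carries a formal positive charge on N3, and Cl9 leaves as chloride.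

Now the forecast, and I keep to its reasoning. The forecaster reasoned that N3 would attack C6 from the side opposite Cl9. The forecaster expected the carbon-chlorine bond to be clearly stretched from its normal length at the saddle point. The forecaster expected the nitrogen-carbon bond to be still long compared with the final bond. It reasoned that the chloride would have left more than the new bond had formed. It thought that charge would already be largely developed at that point. The forecaster concluded that the transition state would be central. The forecaster argued that the double bond beside C6 would lower the barrier relative to a saturated chloride. The forecaster thought the methyl group would give N3 a slight push. The forecaster reasoned that the polar medium would stabilise the charge-separated transition state. From these effects the forecaster inferred one figure for the barrier.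

Now I turn to the calculation and walk along the path, one question at a time. What kind of path is it? The path has a single stage. The saddle point carries a single imaginary frequency of 263i cm-1. How does N3 stand to Cl9 around C6? The optimised structure has an angle N3-C6-Cl9 of 161° at the transition state.

I commit to the bonds next, and I take the carbon-chlorine bond first. The path starts with C6-Cl9 at 1.86 Å at the reactant end of the path. At the saddle point comes C6-Cl9 at 2.40 Å at the transition state. The forecast of 2.40 Å for C6-Cl9 is exactly the calculated value and counts as a hit.

Then the nitrogen-carbon bond. The product has N3-C6 at 1.50 Å at the product end of the path. The saddle point has N3-C6 at 2.40 Å at the transition state. The forecast of 2.10 Å for N3-C6 is 0.30 Å shorter than the calculated value.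

Lengths alone leave open how far each bond has come, so I change the measure. By bond order is meant the Wiberg bond order in the IAO basis, by charge the IAO charge, at B3LYP-D3(BJ)/ma-def2-SVP (with p functions on hydrogen). The saddle point has N3-C6 with a bond order of 0.19 at the transition state and C6-Cl9 with a bond order of 0.41. Now I set these against the two ends of the path. N3-C6 has made 20% of its change in bond order. C6-Cl9 has made 56% of its change in bond order. C6-Cl9 is further along than N3-C6 at the transition state. On average the two forming and breaking bonds stand at 38% of their change in bond order at the transition state. As to the position of the saddle point, the blind forecast that the transition state would be central does not hold: the saddle point is early.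

Now the motion across the saddle point. C6-Cl9 makes up 56% of the stretching of the two forming and breaking bonds in the imaginary mode. N3-C6 makes up 44% of the stretching of the two forming and breaking bonds in the imaginary mode.

Next I follow the charge on the leaving atom. The reactant end has a charge of -0.21 e on Cl9 at the reactant end of the path, and the saddle point has a charge of -0.66 e on Cl9 at the transition state. What passes between the partners? Partner A has given up 0.16 e of charge at the transition state. The frontier orbitals are a separate question. The gap from the HOMO of partner B to the LUMO of partner A at B3LYP-D3(BJ)/ma-def2-SVP (with p functions on hydrogen), 6.0 eV, is smaller than the gap from the HOMO of partner A to the LUMO of partner B at B3LYP-D3(BJ)/ma-def2-SVP (with p functions on hydrogen), 6.4 eV.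

Energy comes now, and the convention comes with it: barriers are counted from the separated molecules; unless something else is named they are given in electronic energy, in a conductor-like polarizable continuum model of acetonitrile, at ωB97M-V/def2-TZVP//B3LYP-D3(BJ)/ma-def2-SVP (with p functions on hydrogen); the geometries were optimised in that medium too. I split the climb into two parts, the price of changing shape and the return from contact. The 0.2 kcal/mol of electronic energy to distort partner A, the 11.8 kcal/mol of electronic energy to distort partner B and the electronic interaction energy of -6.1 kcal/mol between them add up to the barrier of 5.9 kcal/mol in electronic energy above the separated molecules at B3LYP-D3(BJ)/ma-def2-SVP (with p functions on hydrogen) in a conductor-like polarizable continuum model of acetonitrile.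

What does the medium contribute? I check three media, one after the other. Going from the gas phase to a conductor-like polarizable continuum model of dichloromethane at B3LYP-D3(BJ)/ma-def2-SVP (with p functions on hydrogen), both on the geometries optimised in a conductor-like polarizable continuum model of acetonitrile, in electronic energy, lowers the barrier, counted from the separated molecules, by 7.1 kcal/mol. Going from the gas phase to a conductor-like polarizable continuum model of acetonitrile at B3LYP-D3(BJ)/ma-def2-SVP (with p functions on hydrogen), both on the geometries optimised in a conductor-like polarizable continuum model of acetonitrile, in electronic energy, lowers the barrier, counted from the separated molecules, by 8.0 kcal/mol. Going from the gas phase to a conductor-like polarizable continuum model of water at B3LYP-D3(BJ)/ma-def2-SVP (with p functions on hydrogen), both on the geometries optimised in a conductor-like polarizable continuum model of acetonitrile, in electronic energy, lowers the barrier, counted from the separated molecules, by 8.2 kcal/mol.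

The whole step comes next. The calculation arrives at a reaction energy in electronic energy between the separate, relaxed molecules of the two sides at ωB97M-V/def2-TZVP//B3LYP-D3(BJ)/ma-def2-SVP (with p functions on hydrogen) in a conductor-like polarizable continuum model of acetonitrile that comes to -12.9 kcal/mol.

One height remains, and I want it across the levels. The barrier in electronic energy above the separated molecules in a conductor-like polarizable continuum model of acetonitrile, always with the saddle point and the minima on both sides as optimised at B3LYP-D3(BJ)/ma-def2-SVP (with p functions on hydrogen), comes to 5.9 kcal/mol at B3LYP-D3(BJ)/ma-def2-SVP (with p functions on hydrogen), 16.6 kcal/mol at M06-2X/def2-TZVP, 13.2 kcal/mol at PBE0-D3(BJ)/def2-TZVP, 14.8 kcal/mol at ωB97X-D/def2-TZVP and 15.3 kcal/mol at ωB97M-V/def2-TZVP. The blind forecast of 20.0 kcal/mol for the barrier in electronic energy above the separated molecules at ωB97M-V/def2-TZVP//B3LYP-D3(BJ)/ma-def2-SVP (with p functions on hydrogen) in a conductor-like polarizable continuum model of acetonitrile lies 4.7 kcal/mol over the calculated value.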